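In `C[CH:3]=[C:7]=O.C1COC([CH:4]=[O:1])O1>>C[C@@H:3]1[C:7](=O)[O:1][C@@H:4]1C1OCCO1`, a methyl group and a hydrogen sit on C3 of the ketene, and a dioxolane ring stands next to C4 of the aldehyde. As drawn, from left to right, this step is a [2+2] cycloaddition of a ketene with a carbonyl compound to a beta-lactone.

What is each molecule? On the left stands a ketene, a short chain of cumulated double bonds: C3 is doubly bonded to C7, and C7 is doubly bonded to an oxygen atom that carries no label. C7 bears no hydrogen and no carbon group. Its partner is an aldehyde: C4 is doubly bonded to O1, and it bears one hydrogen and the carbon of the dioxolane ring. The dioxolane ring has five members: two oxygens, two methylene carbons, and the carbon that bears the aldehyde group.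

Which bonds change? Two bonds form, and each joins the two molecules. The new bond C3-C4 links the methyl-bearing carbon of the ketene to the aldehyde carbon. The new bond C7-O1 links the central carbon of the ketene to the aldehyde oxygen. C3-C7 drops to a single bond, and C4-O1 drops to a single bond. The unlabelled oxygen on C7 stays doubly bonded, and the dioxolane ring stays as drawn.

What is new in the product? It holds a four-membered ring of three carbons and one oxygen. C3 now bears the methyl group, a hydrogen, C7 and C4. C4 bears a hydrogen, the dioxolane ring, O1 and C3. C7 bears its carbonyl oxygen, O1 and C3. C3 and C4 are drawn as stereocentres, each with a defined configuration.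

Counted from the separated molecules; in this class two molecules meet at the saddle point; all at B3LYP-D3(BJ)/def2-SVP in the gas phase, the geometries and harmonic frequencies too. Zero-point energy is what a molecule's vibrations keep at absolute zero; a barrier takes in its change from starting point to saddle point. 17.9 kcal/mol in electronic energy, 19.4 kcal/mol with zero-point energy: a correction of +1.5 kcal/mol. Four in five of 380 counted reactions of the class show a correction from +1.2 kcal/mol to +1.9 kcal/mol, median +1.6 kcal/mol. Adding 1.6 kcal/mol to the electronic barrier of each of these reactions gave the one with zero-point energy to within 0.4 kcal/mol in at least four cases in five: the margin to keep. Here: 17.9 kcal/mol plus 1.6 kcal/mol makes 19.5 kcal/mol, against 19.4 kcal/mol computed: 0.1 kcal/mol apart, inside the margin.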